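On seeing `CN[CH:9]([OH:1])[CH:3]=[O:5]` beside `CN[C:9](=[O:1])[CH2:3][OH:5]`, the forecaster thought of a double hydrogen transfer inside one molecule. H9 would travel as a hydride from C9 to the aldehyde carbon C3, while the hydroxyl hydrogen H1 would pass from O1 to O5.

How high should the climb be? The forecaster reasoned that the amino nitrogen on C9 would push electron density toward that carbon as the hydride departs. It thought that the aldehyde carbon would take up a hydride readily, and that O5 would turn basic enough to accept H1. The forecaster argued that a hydrogen bridging two neighbouring carbons would have poor overlap, so the cost was expected to stay large even with the help of the nitrogen.

What should the saddle point look like? The forecaster pictured H9 roughly midway between C9 and C3. H1 was expected to have moved away from O1 without yet reaching O5. The forecaster judged that making and breaking of bonds would be comparably advanced and that the energy released would be moderate, so it concluded that the transition state would be central.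

Now the structures as drawn. In the labelled reaction `CN[CH:9]([OH:1])[CH:3]=[O:5]>>CN[C:9](=[O:1])[CH2:3][OH:5]`, C3-H9 forms and O5-H1 forms, while C9-H9 breaks and O1-H1 breaks. C9-O1 rises to a double bond and C3-O5 drops to a single bond.

Where does H9 stand at the saddle point? The optimised structure has C9-H9 measuring 1.57 Å at the transition state and C3-H9 measuring 1.47 Å. The forecast of 1.35 Å for C3-H9 was 0.12 Å too short, which counts as a hit.

Where is H1 at that point? At the start the calculation finds O1-H1 measuring 0.97 Å at the reactant end of the path. The saddle point shows O1-H1 measuring 1.01 Å at the transition state and O5-H1 measuring 1.78 Å. For this oxygen-hydrogen distance, the forecast of 1.20 Å for O1-H1 was 0.19 Å too long.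

Which motion carries the molecule over the top? The saddle point has a single imaginary frequency of 880i cm-1. Within that mode, C9-H9 makes up 48% of the stretching of the four forming and breaking bonds in the imaginary mode, and C3-H9 makes up 44% of the stretching of the four forming and breaking bonds in the imaginary mode. On the side of H1, O1-H1 makes up 1% of the stretching of the four forming and breaking bonds in the imaginary mode.

How high is the climb? As a convention, the level is M06-2X/def2-TZVP//B3LYP-D3(BJ)/def2-SVP in the gas phase and the energies are given in electronic energy, unless something else is named; a barrier is counted from the minimum at the reactant end of the path. The step costs a barrier of 36.2 kcal/mol in electronic energy above the minimum at the reactant end of the path at M06-2X/def2-TZVP//B3LYP-D3(BJ)/def2-SVP in the gas phase. The blind forecast of 40.0 kcal/mol for the barrier in electronic energy above the minimum at the reactant end of the path at M06-2X/def2-TZVP//B3LYP-D3(BJ)/def2-SVP in the gas phase was 3.8 kcal/mol too high.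

How far have the bonds come at the top? A word on the measures: the charges are IAO charges and the bond orders are of Wiberg's kind, in the IAO basis, at B3LYP-D3(BJ)/def2-SVP. For the hydrogen on carbon, C9-H9 stands at 63% of its change in bond order at the transition state, and C3-H9 stands at 44% of its change in bond order. For the hydrogen on oxygen, O1-H1 stands at 14% of its change in bond order, and O5-H1 stands at 11% of its change in bond order. Over the set, the four forming and breaking bonds have made 33% of their change in bond order on average. As to the place of the saddle point on the path, the blind forecast that the transition state would be central does not hold: the transition state is early.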